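`[Ni:1]([Br:4])([CH2:5][CH2:6]c1cnc(s1)NC(N(c1cc(c(cc1)Br)F)CC1CCCC1)=O)<-[P:3](C)(C)c1ccccc1`

The thiazole ring and the urea arm stay the same on both sides of this step: one carbon of the ring is bonded to C6, and the ring carbon between sulfur and nitrogen bears the urea, whose second nitrogen carries a bromofluorophenyl ring and a cyclopentylmethyl group. The whole step reads `[Ni:1]([Br:4])([CH2:5][CH2:6]c1cnc(s1)NC(N(c1cc(c(cc1)Br)F)CC1CCCC1)=O)<-[P:3](C)(C)c1ccccc1>>[NiH:1]<-1(<-[CH2:5]=[CH:6]1c1cnc(s1)NC(N(CC1CCCC1)c1ccc(Br)c(F)c1)=O)(<-[P:3](C)(C)c1ccccc1)[Br:4]`. As drawn, the step is a beta-hydride elimination at nickel. Ni1 carries the alkyl chain through C5, and C5-C6 joins that carbon to the ring-bearing C6. The ligands on Ni1 at the start include dimethylphenylphosphine and bromide. The neural network potential OrbMol v2 provided both energies and geometries. By the drawing, Ni1-H6 forms, and C6-H6 breaks; C6 joins Ni1 as part of the bound alkene. It is not drawn, but at the start H6 and C6 are already held by Ni1, an agostic contact. At the start C5 stands across Ni1 from P3, at the end the former H6 from Br4, and no rearranged form was examined.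

The forecaster had the structures, the type of step, the method and a remark on the start, but no number. The forecaster took the starting form as primed, with the carbon-hydrogen bond already activated, and judged that no rotation or ligand loss was needed, only a short slide of H6 from C6 onto the metal while C5-C6 tightened towards an alkene. Compact, fairly electrophilic nickel was thought to hold that contact well, which stabilised the starting form and kept the barrier from vanishing. Two strong donors competing across the metal were taken to weaken Ni1-C5 and favour the change, while the weak donor bromide left the metal poor enough in electrons to accept H6 readily, and the phosphine was given little steric push. The electron-rich thiazole ring on C6 was judged to weaken the breaking bond and to help the saddle point by conjugating with the growing alkene. The forecaster dismissed the distant urea arm as a spectator, apart from possible conformational noise. From this reading it expected a small barrier, with a product not much more stable than the starting form and perhaps slightly uphill. At the transition state the forecaster placed Ni1-H6 already near a true hydride bond, just longer than in the final form.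

The computed lengths begin with the moving hydrogen. Ni1-H6 is 1.59 Å in the starting form, 1.44 Å at the top of the barrier and 1.44 Å in the final form. For Ni1-H6 in the transition state the forecast came to 1.47 Å, 0.03 Å too long. C6-H6 is 1.24 Å in the starting form, and Ni1-C6 is 2.09 Å in the starting form. No length is given for C6-H6 in the transition state, where the method is less sure. The alkyl chain and the ligands appear in the remaining lengths. In the starting form Ni1-C5 is 1.89 Å, at the top of the barrier 1.99 Å, and C5-C6 moves from 1.47 Å through 1.40 Å at the top of the barrier to 1.36 Å. Ni1-P3 goes from 2.23 Å in the starting form to 2.17 Å at the top of the barrier and to 2.13 Å in the final form, and Ni1-Br4 is 2.30 Å in the starting form, 2.35 Å at the top of the barrier and 2.37 Å in the final form.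

The energies come next. OrbMol v2 approximates ωB97M-V/def2-TZVPD, and a small network trained at this level on like steps corrected its electronic energies. All three points were computed with paired spins, as a singlet. Values are gas-phase electronic energy, counted from the first minimum, unless noted. This step has a barrier of 1.1 kcal/mol in electronic energy. A single starting conformer lies behind the barrier. The guess of 6.0 kcal/mol for the barrier in electronic energy came out 4.9 kcal/mol too high. The same profile carries a barrier that comes to 1.0 kcal/mol in free energy (298 K, one atmosphere, low modes after Grimme). The thermal terms were taken from the potential without the correction. The end lies 1.0 kcal/mol below the start in electronic energy, and in free energy at 298 K the end lies at -0.8 kcal/mol against the start. Electronic energies include no zero-point energy, and a hydrogen moves in this step. The forward barrier stays below one kcal/mol once zero-point energy is added. One barrier of the step, forward or back, is near the method's error. This is a single step of the cycle, from a complex taken as formed.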